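I look at the reactant, `C=[CH:3][O:7][NH:1][CH2:4][OH:2]`. A vinyl group hangs on O7 through C3. O7 is bonded to N1. N1 carries one hydrogen and the carbon C4. C4 bears a hydroxyl group, whose oxygen is O2, and two hydrogens, one of them H4.

Now the fork. In both channels C3-O7 breaks, and the reacting atoms form a ring of five atoms at the saddle point. What differs is the atom handed from C4 to C3.

Channel 2 is `C=[CH:3][O:7][NH:1][CH2:4][OH:2]>>[O-:7][NH+:1]=[CH2:4].C=[CH:3][OH:2]`. Here C4-O2 breaks and C3-O2 forms. The hydroxyl group sits on the vinyl carbon in the product. The products are `C=[NH+][O-]` and `C=CO`.

Channel 1 is `C=[CH:3][O:7][NH:1][CH2:4]O>>[H]/[O+]=[CH:4]\[NH:1][O-:7].C=[CH2:3]`. Here C4-H4 breaks and C3-H4 forms. The hydroxyl group stays where it is. The products are `[H]/[O+]=C\N[O-]` and `C=C`.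

What would one expect from the drawings alone? The forecaster reasoned that a hydrogen is small and should bridge two carbons in such a ring with ease. It reasoned that the lone pair on nitrogen would help the transfer. The forecaster argued that an oxygen would tolerate a bent bridging position between two carbons badly. It thought that the products of the oxygen shift would be the more stable pair, but it judged that this help would not make up for the poor overlap. The forecaster expected that the hydrogen shift would have the lower barrier, by a clear margin.

I go to the saddle points. A word on the quantities: charges are IAO charges and bond orders are Wiberg bond orders in the IAO basis, at B3LYP-D3(BJ)/def2-SVP on the data set's geometries.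

I take channel 2. The calculation says that on average the three forming and breaking bonds stand at 53% of their change in bond order at the transition state of channel 2. The migrating oxygen and its two carbons come next: the calculation gives a charge of -0.35 e on O2, a charge of 0.03 e on C4 and a charge of 0.14 e on C3. The departing oxygen carries a charge of -0.46 e on O7.

I take channel 1. The calculation says that on average the three forming and breaking bonds stand at 58% of their change in bond order at the transition state of channel 1. The migrating hydrogen carries a charge of 0.09 e on H4, and its carbon partners show a charge of 0.11 e on C4 and a charge of -0.10 e on C3. The departing oxygen has a charge of -0.36 e on O7. On two of the changing bonds: at the transition state of channel 1, C3-H4 is further along than C3-O7.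

I set the two saddle points side by side. On their position: the transition state is central in both channels. On how evenly the bonds change: the synchronicity at the transition state of channel 1, 0.91, is larger than that at the transition state of channel 2, 0.84.

Now I need energies. The convention: energies are given in electronic energy at B3LYP-D3/TZVP in the gas phase, unless something else is named, and a barrier is counted from the reactant as the data set optimised it on its own. The energies are the RGD1 data set's own, at B3LYP-D3/TZVP; the set assigned each saddle point to its reaction with a trained classifier and reports no path followed from any of them at a DFT level; bond orders and charges are ours, at B3LYP-D3(BJ)/def2-SVP on the data set's geometries.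

On the two product sides, the calculation finds that the reaction energy in electronic energy at B3LYP-D3/TZVP in the gas phase (between the molecules of the two sides, each as the data set optimised it on its own) on channel 2, 18.7 kcal/mol, is lower than that on channel 1, 22.5 kcal/mol.

On the barriers themselves: the blind forecast that channel 1 would have the lower barrier holds: the barrier in electronic energy at B3LYP-D3/TZVP in the gas phase (above the reactant as the data set optimised it on its own) on channel 1, 65.5 kcal/mol, is lower than that on channel 2, 75.1 kcal/mol. By the calculation, the barrier in electronic energy at B3LYP-D3/TZVP in the gas phase (above the reactant as the data set optimised it on its own) of channel 2 lies 9.6 kcal/mol above that of channel 1. The verdict of the calculation is that channel 1 is favoured over channel 2, of the channels that the data set holds from this reactant. On the size of the gap: the blind forecast of 12.0 kcal/mol for the gap by which channel 1 would lie below the other, both barriers taken in electronic energy at B3LYP-D3/TZVP in the gas phase (above the reactant as the data set optimised it on its own), came out 2.4 kcal/mol too large.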